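A: Both reactions start from the same five-membered ring of carbon, nitrogen, sulfur, carbon and oxygen, with a carbonyl on the second carbon, and both open that ring and give off carbon dioxide. Take the cyclobutyl member as drawn: `CC(C)(C1CCC1)[c:6]1[n:4][s:7][c:8](=O)[o:5]1>>CC(C)(C1CCC1)[C:6]#[N+:4][S-:7].O=[C:8]=[O:5]`.

B: Which bonds go?

A: Two bonds break, C6-O5 and S7-C8. C8 and O5 leave as part of carbon dioxide. C6, N4 and S7 stay joined as a chain in `CC(C)([C:6]#[N+:4][S-:7])C1CCC1`, with S7 at its end.

B: And the one change?

A: It stands on the carbon bonded to C6. That carbon holds two methyl groups in both reactions. Its third group is cyclobutyl in `CC(C)([c:6]1[n:4][s:7][c:8](=O)[o:5]1)C1CCC1`, a four-membered carbon ring, and acetyl in `CC(=O)C(C)(C)[c:6]1[n:4][s:7][c:8](=O)[o:5]1`, a carbonyl of its own bound through its carbon. The carbon that carries the group is itself outside the list of reacting atoms. One carbon lies between the varied group and C6, and the group touches no bond that breaks.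

B: Then the questions are plain. Does a group at that distance move the barrier at all? Do the two breaking bonds keep their relation to each other in each member? Where does each step end?

A: Energies now. Unless something else is named, an energy here is an electronic energy at ωB97M-V/def2-TZVP on geometries from B3LYP-D3(BJ)/def2-SVP in the gas phase, and a barrier is counted from the reactant at its lowest located minimum. For the barrier, from the acetyl member to the cyclobutyl member the barrier in electronic energy above the reactant at its lowest located minimum at ωB97M-V/def2-TZVP//B3LYP-D3(BJ)/def2-SVP in the gas phase goes down by 1.9 kcal/mol, from 38.8 kcal/mol to 36.9 kcal/mol.

B: Now each transition state. The group stands beside the carbon bonded to C6. How does C6-O5 stand against S7-C8 in each member?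

A: By bond order is meant the Wiberg bond order in the IAO basis, by charge the IAO charge, at B3LYP-D3(BJ)/def2-SVP. In the calculation, C6-O5 is further along than S7-C8 at the transition state of the cyclobutyl member, and C6-O5 is further along than S7-C8 at the transition state of the acetyl member.

B: Where on the path do these saddle points lie?

A: The transition state is late in both members.

B: And the progress of the bonds, the charges on the ring atoms, the evenness of the change?

A: Side by side, the two members are about the same in the mean share of their change in bond order that the two breaking bonds have made, the charge on C6, the charge on S7, the charge on C8, the charge on O5 and the synchronicity, all at the transition state.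

B: What about the end of the step, with both products apart?

A: Here the two members part: the reaction energy in electronic energy between the separate, relaxed molecules of the two sides at ωB97M-V/def2-TZVP//B3LYP-D3(BJ)/def2-SVP in the gas phase for the acetyl member, 22.3 kcal/mol, is higher than that for the cyclobutyl member, 19.9 kcal/mol.

B: And the barrier from the method that gave the geometries?

A: From that method, the barrier in electronic energy above the reactant at its lowest located minimum at B3LYP-D3(BJ)/def2-SVP in the gas phase for the acetyl member, 32.1 kcal/mol, and that for the cyclobutyl member, 31.1 kcal/mol, are about the same.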